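Which bonds have to be made and broken in `COC(=O)c1ccc([C@@H:11]2[CH:1]=[CH:7][CH2:9][CH:8]=[CH:6]2)cc1>>COC(=O)c1ccc(-[c:11]2[cH:1][cH:7][cH:9][cH:8][cH:6]2)cc1.[H][H]`? The step drawn here, read from left to right, is a loss of dihydrogen from a cyclohexa-1,4-diene to an arene. H11-H9 forms, H11-C11 breaks and C9-H9 breaks. What is the molecule on the left? It is a methyl benzoate whose ring carries, para to the ester group, a second six-membered ring, attached through C11. Inside that second ring, C11 is bonded to C1 and C6, C1 is double-bonded to C7, C6 is double-bonded to C8, and C9 is bonded to C7 and C8. What sits at the two carbons that lose hydrogen? C11 carries H11 and the benzoate ring, beside its two ring neighbours. C9 carries H9 and one further hydrogen that has no label, beside its two ring neighbours. Neither carbon is part of a double bond, and along either side of the ring C11 and C9 stand three bonds apart. And on the right? There you have two species: dihydrogen, built from H11 and H9, and a biaryl ester. In that ester, C11 links the two benzene rings and bears no hydrogen, and C9 bears one. C1-C7 and C8-C6, drawn double on the left, are drawn on the right as bonds of a benzene ring, as are C11-C1, C11-C6, C7-C9 and C9-C8. Nothing was optimised in a solvent model: the gas-phase geometries are kept, and the energy in such a model is computed on them as they are; every barrier here is an electronic energy at B3LYP-D3(BJ)/def2-SVP; the zero of every barrier is the reactant at its lowest located minimum. This step has a barrier of 45.2 kcal/mol in the gas phase and one of 45.1 kcal/mol in a conductor-like polarizable continuum model of toluene, a shift of -0.1 kcal/mol with the change of medium. Looking at all 117 counted steps of this class, the median shift of the barrier is -0.2 kcal/mol; eight of ten lie between -0.3 kcal/mol and -0.1 kcal/mol; this step belongs to those counted and lies at the upper edge of that span. When a further step of the class is taken up, the class's rule gives that step's barrier in the conductor-like model of toluene as the one in the gas phase less 0.2 kcal/mol; the margin that goes with the estimate is 0.1 kcal/mol, the span's greatest distance from the median; such a margin leaves the continuum model's own error aside. With this step's own numbers the rule reads 45.2 kcal/mol less 0.2 kcal/mol, or 45.0 kcal/mol; the barrier computed in the conductor-like model of toluene is 45.1 kcal/mol; the gap, 0.1 kcal/mol, lies inside the margin; the barrier in the gas phase, left as it is, lies just as far from the value computed in the conductor-like model of toluene, 0.1 kcal/mol.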